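The groups around the reacting atoms can be read straight from the step as drawn, `CC[N+:8](=[CH2:6])[O-:3].CC(C)(Br)[CH:7]=[O:4]>>CC[N:8]1[CH2:6][O:4][C@H:7](C(C)(C)Br)[O:3]1`. In the molecule on the left, N8 bears an ethyl group and a formal positive charge. N8 is joined by a double bond to C6, a methylene end, and by a single bond to O3, which carries a formal negative charge. In the molecule on the right, the carbonyl carbon C7 bears one hydrogen and is joined by a double bond to O4. The carbon next to C7 bears two methyl groups and a bromine atom.

The product as drawn holds a five-membered ring. In that ring, C6 stands between N8 and O4, and C7 stands between O4 and O3. N8 keeps its ethyl group, C7 keeps the carbon with the bromine atom, and the formal charges on N8 and O3 are gone. Two bonds form, C6-O4 and O3-C7. C6-N8 drops to a single bond, and O4-C7 drops to a single bond. N8-O3 is drawn as a single bond on both sides.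

As drawn, from left to right, this step is a 1,3-dipolar cycloaddition of a nitrone to a carbonyl group.

The drawing leaves open what this change costs in energy and where on the way the highest point lies. Unless something else is named, an energy here is an electronic energy at B3LYP-D3(BJ)/def2-SVP in the gas phase, and a barrier is counted from the complex of the two partners. By bond order is meant the Wiberg bond order in the IAO basis, by charge the IAO charge.

The atoms to watch are C6 and O4 on one hand, O3 and C7 on the other. 3% into the stretch of the path in which the bonds change, the electronic energy at B3LYP-D3(BJ)/def2-SVP in the gas phase stands at 2.6 kcal/mol above the complex of the two partners; C6-O4 is 2.59 Å long (bond order 0.05), O3-C7 is 2.33 Å long (0.12).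

Where does the transition state lie? The transition state lies at 63% of the stretch of the path in which the bonds change.

How high is that saddle point? The path's own profile places it at a 14.3 kcal/mol barrier in electronic energy above the complex of the two partners at B3LYP-D3(BJ)/def2-SVP in the gas phase. Beside it stands a 13.0 kcal/mol barrier in electronic energy above the complex of the two partners at ωB97M-V/def2-TZVP//B3LYP-D3(BJ)/def2-SVP in the gas phase.

How far have the bond changes come at the saddle point? Judged by how far the bond changes have come at the transition state, 48% on average (under 40% early, over 60% late), the transition state is central; the per cent of the stretch says where it lies on the way, which is another measure. Along the path the bonds change in one stage.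

The same four atoms, C6, O4, O3 and C7, now come up again on the far side of the saddle point. 99% into the stretch of the path in which the bonds change, the electronic energy at B3LYP-D3(BJ)/def2-SVP in the gas phase stands at 3.0 kcal/mol below the complex of the two partners; C6-O4 is 1.49 Å long (bond order 0.87), O3-C7 is 1.51 Å long (0.87). At 99% of that stretch the path is not yet at its end: the energy there lies 3.5 kcal/mol above the minimum at the product end of the path. The calculation gives a reaction energy in electronic energy between the minima at the two ends of the path at B3LYP-D3(BJ)/def2-SVP in the gas phase that comes to -6.5 kcal/mol.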